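The bonds that have to change carry their atom labels in the reaction as drawn: `C[Si](C)(C)C[n:1]1[n:7][n:4][c:6](C)[n:3]1>>C[Si](C)(C)C[N-:1][N+:3]#[C:6]C.[N:4]#[N:7]`. The step drawn here, read from left to right, is a loss of dinitrogen from a 2,5-disubstituted tetrazole to a nitrile imine. The reactant is a five-membered ring of four nitrogen atoms and one carbon atom, and it runs N1, N7, N4, C6, N3 and back to N1. N1 carries the one substituent on nitrogen, a methylene carbon that is bonded in turn to the silicon of a trimethylsilyl group. C6, the one ring carbon, carries a methyl group. N3, N4 and N7 carry no substituent, and the reactant as drawn has no formal charge. Two ring bonds break: C6-N4 and N1-N7. They lie on either side of the pair N4 and N7, so these two atoms leave the ring as one unit and what remains is an open chain. The other two changes lie in bonds that the ring already has. N7-N4 is the triple bond of dinitrogen on the right of the arrow. C6-N3 is a triple bond in the open chain, with C6 bearing the methyl group and N3 a formal positive charge. N1 stays bonded to N3 and to the methylene carbon, and it now bears a formal negative charge, so the two charges stand on neighbouring nitrogen atoms while the chain as a whole is neutral. The methyl group on C6 and the whole trimethylsilylmethyl substituent on N1 are drawn unchanged on both sides, and no bond to silicon is among those that change. Barriers from the reactant at its lowest located minimum, in electronic energy, in the gas phase, on geometries optimised at B3LYP-D3(BJ)/def2-SVP. At B3LYP/def2-SVP this step's barrier is 44.7 kcal/mol, at B3LYP-D3(BJ)/def2-SVP 45.3 kcal/mol: a move by +0.6 kcal/mol. Its class, 125 steps computed alike, has a median of 0.0 kcal/mol for that change, with eight of ten from -0.5 kcal/mol to +0.2 kcal/mol: this step lies over the upper end of that span. Between B3LYP/def2-SVP and B3LYP-D3(BJ)/def2-SVP the class's median move is small, 0.0 kcal/mol: on a next step of this class computed alike it is the allowance that counts: 0.5 kcal/mol around the barrier at B3LYP/def2-SVP with the median added, as in eight of ten or more of these steps. Tried on this step: 44.7 kcal/mol expected, 45.3 kcal/mol found at B3LYP-D3(BJ)/def2-SVP: off by 0.6 kcal/mol, outside the allowance.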